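Two bonds have to be made in `CC/[CH:5]=[CH:6]/[CH:7]=[CH2:4].O=C[C:1](Cl)=[CH2:3]>>CC[C@H:5]1[CH:6]=[CH:7][CH2:4][CH2:3][C@@:1]1(Cl)C=O`: C4-C3 and C5-C1. Nothing has to break outright. C3-C1 drops to a single bond, C4-C7 drops to a single bond, C6-C5 drops to a single bond, and C7-C6 rises to a double bond. As drawn, from left to right, this step is a Diels-Alder reaction.

Let us read the two partners on the board. One is a chain with C5, C6, C7 and C4 in a row and an ethyl group on C5. The other carries chlorine and a formyl group on C1, with C3 as its methylene end. The product is a six-membered ring in which C5 and C1 are neighbours and C1 holds both the chlorine and the formyl group.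

The saddle point we are looking at is endo, with the formyl group s-cis to the C3-C1 double bond, and at this saddle the reacting atoms form a ring of six. We have it, and the minima on both sides, from optimisation at B3LYP-D3(BJ)/def2-SVP in the gas phase. Every other level we bring in is a single point on those geometries. How high is the barrier at the geometry's own level, what is the reaction energy, and by how much do those numbers differ at the other levels?

For our bookkeeping, unless the sentence names something else, read every energy as electronic energy at B3LYP-D3(BJ)/def2-SVP in the gas phase and every barrier as measured from the separated molecules. The calculation puts the step at a barrier that comes to 5.8 kcal/mol above the separated molecules, in electronic energy at B3LYP-D3(BJ)/def2-SVP in the gas phase. Across the whole step we write down a -44.7 kcal/mol reaction energy between the separate, relaxed molecules of the two sides, in electronic energy at B3LYP-D3(BJ)/def2-SVP in the gas phase.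

First we change the basis set alone, and this single point returns a barrier that comes to 5.4 kcal/mol above the separated molecules, in electronic energy at B3LYP-D3(BJ)/6-31G(d)//B3LYP-D3(BJ)/def2-SVP in the gas phase. For the whole step we now have a -44.4 kcal/mol reaction energy between the separate, relaxed molecules of the two sides, in electronic energy at B3LYP-D3(BJ)/6-31G(d)//B3LYP-D3(BJ)/def2-SVP in the gas phase. As for the shift, in electronic energy in the gas phase, the change from B3LYP-D3(BJ)/def2-SVP to B3LYP-D3(BJ)/6-31G(d)//B3LYP-D3(BJ)/def2-SVP moves the barrier, counted from the separated molecules, by 0.4 kcal/mol: the two values count as about the same.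

Then we change both the functional and the basis set, and here we read off a barrier that comes to 10.3 kcal/mol above the separated molecules, in electronic energy at M06-2X/6-311+G(d,p)//B3LYP-D3(BJ)/def2-SVP in the gas phase. The step as a whole comes to a -47.5 kcal/mol reaction energy between the separate, relaxed molecules of the two sides, in electronic energy at M06-2X/6-311+G(d,p)//B3LYP-D3(BJ)/def2-SVP in the gas phase. Against our starting level, in electronic energy in the gas phase, the change from B3LYP-D3(BJ)/def2-SVP to M06-2X/6-311+G(d,p)//B3LYP-D3(BJ)/def2-SVP raises the barrier, counted from the separated molecules, by 4.5 kcal/mol.

Last on the board, the calculation returns a barrier that comes to 12.6 kcal/mol above the separated molecules, in electronic energy at M06-2X/def2-TZVP//B3LYP-D3(BJ)/def2-SVP in the gas phase. Beside it we write a -44.0 kcal/mol reaction energy between the separate, relaxed molecules of the two sides, in electronic energy at M06-2X/def2-TZVP//B3LYP-D3(BJ)/def2-SVP in the gas phase. The shift closes the column: in electronic energy in the gas phase, the change from B3LYP-D3(BJ)/def2-SVP to M06-2X/def2-TZVP//B3LYP-D3(BJ)/def2-SVP raises the barrier, counted from the separated molecules, by 6.8 kcal/mol.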